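In `COC(=O)[C:8](C)=[N+:9]=[N-:6]` the carbon C8 carries a methyl group and a methyl ester group and is joined to N9, which bears the formal positive charge; N6, with the formal negative charge, is the open end of the chain. The other molecule, `C1[CH:4]=[CH:7]1`, is a ring of three carbons whose double bond lies between C4 and C7, each with one hydrogen, and both are tied to the same methylene carbon.

Which bonds must change to reach `COC(=O)[C@@:8]1(C)[N:9]=[N:6][C@@H:7]2C[C@H:4]12`? C8-C4 forms and N6-C7 forms. The bond C4-C7 drops to a single bond, and C8-N9 drops to a single bond as well. The small carbon ring stays intact and ends up fused to the new ring through C4 and C7.

What does the saddle point look like? The reacting atoms C8, N9, N6, C7 and C4 form a ring of five atoms there, with the ester carbonyl group in the s-trans arrangement relative to the C8-N9 bond. This structure and the minima on both sides of it were optimised at B3LYP-D3(BJ)/def2-SVP in the gas phase; every other level named below is a single point on those structures.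

How high is the barrier, and how does the number differ from level to level? A convention comes before the energies: unless something else is named, an energy here is an electronic energy at B3LYP-D3(BJ)/def2-SVP in the gas phase, and a barrier is counted from the separated molecules. For the addition at the level of the optimisation, the calculation gives a barrier in electronic energy above the separated molecules at B3LYP-D3(BJ)/def2-SVP in the gas phase that comes to 7.1 kcal/mol.

What do the three other levels return for this same step? With the basis set exchanged, the result is a barrier in electronic energy above the separated molecules at B3LYP-D3(BJ)/def2-TZVP//B3LYP-D3(BJ)/def2-SVP in the gas phase that comes to 9.8 kcal/mol. The next level yields a barrier in electronic energy above the separated molecules at M06-2X/def2-TZVP//B3LYP-D3(BJ)/def2-SVP in the gas phase that comes to 12.0 kcal/mol. The last one puts the step at a barrier in electronic energy above the separated molecules at PBE0-D3(BJ)/def2-TZVP//B3LYP-D3(BJ)/def2-SVP in the gas phase that comes to 8.7 kcal/mol.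

What of the energy of the whole step, from the two molecules to the bicyclic product? The optimisation level finds a reaction energy in electronic energy between the separate, relaxed molecules of the two sides at B3LYP-D3(BJ)/def2-SVP in the gas phase that comes to -51.8 kcal/mol. The single points come next, beginning with a reaction energy in electronic energy between the separate, relaxed molecules of the two sides at B3LYP-D3(BJ)/def2-TZVP//B3LYP-D3(BJ)/def2-SVP in the gas phase that comes to -47.7 kcal/mol. Then come a reaction energy in electronic energy between the separate, relaxed molecules of the two sides at M06-2X/def2-TZVP//B3LYP-D3(BJ)/def2-SVP in the gas phase that comes to -53.5 kcal/mol and a reaction energy in electronic energy between the separate, relaxed molecules of the two sides at PBE0-D3(BJ)/def2-TZVP//B3LYP-D3(BJ)/def2-SVP in the gas phase that comes to -57.7 kcal/mol.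

How do the barriers stand against the one at the geometry's own level? In electronic energy in the gas phase, the change from B3LYP-D3(BJ)/def2-SVP to B3LYP-D3(BJ)/def2-TZVP//B3LYP-D3(BJ)/def2-SVP raises the barrier, counted from the separated molecules, by 2.7 kcal/mol. In electronic energy in the gas phase, the change from B3LYP-D3(BJ)/def2-SVP to M06-2X/def2-TZVP//B3LYP-D3(BJ)/def2-SVP raises the barrier, counted from the separated molecules, by 5.0 kcal/mol. In electronic energy in the gas phase, the change from B3LYP-D3(BJ)/def2-SVP to PBE0-D3(BJ)/def2-TZVP//B3LYP-D3(BJ)/def2-SVP raises the barrier, counted from the separated molecules, by 1.6 kcal/mol.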